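The structure to consider is `C1C(C1)[NH:1][C@@H:3]1[CH2:4][N:5]([CH2:9][CH2:8][CH2:6]1)[c:7]1[c:2](C)c2c(cc(C(=O)O)c(=O)n2cc1F)C1CC1`. Start at the carboxylic acid, which sits on a fused pair of rings sharing a ring nitrogen, with a ring carbonyl beside the acid and a cyclopropyl group further along the same ring. Cross the shared bond to the other ring, where C2 carries a methyl group and its neighbour C7 sits beside the carbon bearing fluorine. From C7 a single bond leads to N5, the nitrogen of a saturated ring, and C3 of that ring carries N1, an amine nitrogen bearing a second cyclopropyl group. The moving part, C9-C8-C6-C3-C4-N5, runs round this saturated ring, which closes through the bond from N5 back to C9. The motion is a piperidine ring leaving its chair. Everything else in the drawing rides along as a substituent on that ring. The origin of energies and coordinates is OrbMol v2, a neural network potential. In the chair, N1 on C3 is axial.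

The forecaster took the plain saturated ring as a baseline, with its familiar climb to a crest and its twist-boat settling partway up. It then reasoned that the aryl group on N5, flanked by methyl and fluorine, stood roughly perpendicular to the nitrogen's local plane, leaving that nitrogen partly flattened and only weakly conjugated. A flatter nitrogen, it argued, gave a softer torsional profile and, with its lone pair in place of an axial hydrogen, removed some contacts, which pulled both the crest and the twist-boat down a little. The cyclopropylamino group on C3 it took to start axial, an unfavoured orientation with mild contacts to ring hydrogens, and leaving the chair released that strain and helped the end state by a small amount. It allowed that a weak contact between the amine hydrogen and the ring nitrogen's lone pair stabilised the start a little in the gas phase, offsetting part of this gain. The aryl group also found some relief during twisting near C4 and C9, yet the crest still demanded eclipsing along C8-C6 and C6-C3. It therefore settled on a barrier a little under the baseline and an end state a little under the baseline's twist-boat.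

Now for the calculation. The scale is gas-phase electronic energy, from the starting minimum. The calculation puts a saddle point 11.3 kcal/mol above the start. The path was traced from a single starting conformer. On the barrier the forecaster offered 9.0 kcal/mol, which is 2.3 kcal/mol too low. The ring starts as a chair and ends as a twist-boat. The second minimum sits 5.0 kcal/mol above the first. The guess of 4.0 kcal/mol for the end minus the start came out 1.0 kcal/mol too low. The twist-boat faces 6.3 kcal/mol for the reverse step. The ring's puckering amplitude is 0.56 Å in the chair, 0.58 Å in the transition state and 0.77 Å in the twist-boat. In the chair the angle sum at N5 is about 360°, at the saddle point 360°, in the twist-boat about 360°. The twist about C7-N5 (zero when flat) measures about 50° in the transition structure. The opposite chair lies beyond this step and was left out. A chair with an axial group need not be the lower of the ring's two chairs. The potential approximates ωB97M-V/def2-TZVPD.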